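In the reaction `COc1ccc(/[C:4](=[N:2]\C)[N:3]=[N+:6]=[N-:5])cc1>>COc1ccc(-[c:4]2[n:2](C)[n:5][n:6][n:3]2)cc1`, C4 carries a para-methoxyphenyl ring and the azide chain, and the methyl group stands on N2, the nitrogen doubly bonded to C4. The azide chain runs from N3 through N6 to N5, its far end. The product is a five-membered ring of one carbon and four nitrogens. Its two groups stay where they were, the methyl group on N2 and the para-methoxyphenyl ring on C4. What the drawn structures require is that N2-N5 forms. The step drawn here, read from left to right, is an azide-tetrazole ring closure.

The forecaster reasoned that the lone pair on N2 attacked N5 in one concerted closure with a single barrier. Some cost should come from twisting the azide chain into place for that closure. The forecaster thought that the methyl group on N2 would help the attack. The para-methoxyphenyl group on C4 should aid it as well. The forecaster judged that the lost azide and the new sigma bond would leave the closure clearly downhill.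

The first question is how high the saddle point stands. What follows is electronic energy at ωB97M-V/def2-TZVP on geometries from B3LYP-D3(BJ)/def2-SVP in the gas phase wherever nothing else is named, with each barrier counted from the reactant at its lowest located minimum. The calculation finds a barrier in electronic energy above the reactant at its lowest located minimum at ωB97M-V/def2-TZVP//B3LYP-D3(BJ)/def2-SVP in the gas phase that comes to 13.7 kcal/mol. The blind forecast of 18.0 kcal/mol for the barrier in electronic energy above the reactant at its lowest located minimum at ωB97M-V/def2-TZVP//B3LYP-D3(BJ)/def2-SVP in the gas phase came out 4.3 kcal/mol too high.

That figure is one of several that the same saddle point can carry. Zero-point energy is the vibrational energy that a molecule retains even in its lowest state. Counted that way, the step has a barrier in electronic energy with zero-point energy above the reactant at its lowest located minimum at ωB97M-V/def2-TZVP//B3LYP-D3(BJ)/def2-SVP in the gas phase that comes to 13.3 kcal/mol. Next comes a barrier in enthalpy above the reactant at its lowest located minimum at ωB97M-V/def2-TZVP//B3LYP-D3(BJ)/def2-SVP in the gas phase that comes to 12.8 kcal/mol. Beyond that lies a barrier in free energy (harmonic, 1 atm) above the reactant at its lowest located minimum at ωB97M-V/def2-TZVP//B3LYP-D3(BJ)/def2-SVP in the gas phase that comes to 13.9 kcal/mol. The treatment of low modes is the next choice, and it leads to a barrier in free energy (low modes after Grimme, 1 atm) above the reactant at its lowest located minimum at ωB97M-V/def2-TZVP//B3LYP-D3(BJ)/def2-SVP in the gas phase that comes to 13.7 kcal/mol. The standard state is the last choice of this kind, and the step has a barrier in free energy (harmonic, 1 M) above the reactant at its lowest located minimum at ωB97M-V/def2-TZVP//B3LYP-D3(BJ)/def2-SVP in the gas phase that comes to 13.9 kcal/mol beside a barrier in free energy (low modes after Grimme, 1 M) above the reactant at its lowest located minimum at ωB97M-V/def2-TZVP//B3LYP-D3(BJ)/def2-SVP in the gas phase that comes to 13.7 kcal/mol.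

The geometries can stay fixed while the method changes. On the geometries optimised at B3LYP-D3(BJ)/def2-SVP, the saddle point's and those of the minima on both sides, the barrier in electronic energy above the reactant at its lowest located minimum in the gas phase comes to 12.8 kcal/mol at B3LYP-D3(BJ)/def2-SVP, 12.0 kcal/mol at B3LYP/6-31G(d), 14.5 kcal/mol at M06-2X/6-31G(d), 15.0 kcal/mol at ωB97X-D/def2-TZVP and 13.7 kcal/mol at ωB97M-V/def2-TZVP. Each of these entries can also be read against the method that supplied the geometries. Taking them in turn, set against B3LYP-D3(BJ)/def2-SVP, B3LYP/6-31G(d)//B3LYP-D3(BJ)/def2-SVP moves the barrier, counted from the reactant at its lowest located minimum, by 0.8 kcal/mol, which counts as about the same, both in electronic energy in the gas phase. Then, set against B3LYP-D3(BJ)/def2-SVP, M06-2X/6-31G(d)//B3LYP-D3(BJ)/def2-SVP raises the barrier, counted from the reactant at its lowest located minimum, by 1.7 kcal/mol, both in electronic energy in the gas phase. The last comparison is that set against B3LYP-D3(BJ)/def2-SVP, ωB97X-D/def2-TZVP//B3LYP-D3(BJ)/def2-SVP raises the barrier, counted from the reactant at its lowest located minimum, by 2.2 kcal/mol, both in electronic energy in the gas phase.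

Continuum solvent comes last. Going from the gas phase to a conductor-like polarizable continuum model of toluene at B3LYP-D3(BJ)/def2-SVP, in electronic energy, moves the barrier, counted from the reactant at its lowest located minimum, by 0.3 kcal/mol, which counts as about the same. A second model of that solvent follows, and going from the gas phase to the SMD (solvation model based on density) continuum model of toluene at B3LYP-D3(BJ)/def2-SVP, in electronic energy, moves the barrier, counted from the reactant at its lowest located minimum, by 0.9 kcal/mol, which counts as about the same. In the other solvent, going from the gas phase to a conductor-like polarizable continuum model of acetonitrile at B3LYP-D3(BJ)/def2-SVP, in electronic energy, moves the barrier, counted from the reactant at its lowest located minimum, by 0.6 kcal/mol, which counts as about the same. Its second model completes the series, and going from the gas phase to the SMD (solvation model based on density) continuum model of acetonitrile at B3LYP-D3(BJ)/def2-SVP, in electronic energy, lowers the barrier, counted from the reactant at its lowest located minimum, by 1.2 kcal/mol.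

There remains the question of where the step leads. The path ends with a reaction energy of -18.3 kcal/mol in electronic energy between the minima at the two ends of the path at B3LYP-D3(BJ)/def2-SVP in the gas phase. The step shows a reaction energy of -23.7 kcal/mol in electronic energy between the minima at the two ends of the path at ωB97M-V/def2-TZVP//B3LYP-D3(BJ)/def2-SVP in the gas phase. The closure also has a reaction energy of -23.7 kcal/mol in electronic energy between the separate, relaxed molecules of the two sides at ωB97M-V/def2-TZVP//B3LYP-D3(BJ)/def2-SVP in the gas phase. The blind forecast of -13.0 kcal/mol for the reaction energy in electronic energy between the separate, relaxed molecules of the two sides at ωB97M-V/def2-TZVP//B3LYP-D3(BJ)/def2-SVP in the gas phase came out 10.7 kcal/mol too high.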